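How high is the barrier for the step `COC(OC)[C@@:8]1(C)[CH2:1][O:6][C:7]1=O>>COC(OC)[C:8](C)=[CH2:1].O=[C:7]=[O:6]`, and where do I start with it?

Start with the ring, and with what stands on each of its atoms. The reactant holds a four-membered ring made of C8, C1, O6 and C7. C8 is a quaternary carbon: it carries a methyl group and a dimethoxymethyl group, and its other two bonds are ring bonds, one to C1 and one to C7. C1 is a methylene carbon with two hydrogens, bound to C8 and to the ring oxygen O6. C7 is a carbonyl carbon: it holds a double bond to an oxygen outside the ring, and its two ring bonds run to O6 and to C8. The ring is therefore a cyclic ester, with O6 as its single-bonded oxygen.

Walk round the ring once to keep its bonds apart: C8 to C1, C1 to O6, O6 to C7, and C7 back to C8. Now read the right side of the arrow. The product `[CH2:1]=[C:8](C)C(OC)OC` keeps the methyl and dimethoxymethyl groups on C8, which now carries a double bond to the methylene end C1. The product `O=[C:7]=[O:6]` is carbon dioxide, built from C7, O6 and the carbonyl oxygen. Every atom of the reactant is still there, shared out between two molecules, and neither side as drawn bears a formal charge.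

So two ring bonds that share no atom have to go: C8-C7 breaks and C1-O6 breaks. The other two ring bonds stay: C8-C1 rises to a double bond, and O6-C7 rises to a double bond. All four changes belong to the same step. The bonds inside the methyl and dimethoxymethyl groups stay as drawn. What remains to be found is the height of the saddle point between the ring and the two products.

Each number in a solvent rests on single points at the gas-phase geometries, in electronic energy at B3LYP-D3(BJ)/def2-SVP, and is set against the gas phase; the barrier is counted from the minimum at the reactant end of the path; up to 0.5 kcal/mol counts as about the same. The calculation finds a barrier of 38.6 kcal/mol in the gas phase for this step. The conductor-like model lowers the barrier by 1.1 kcal/mol in acetonitrile and lowers it by 0.5 kcal/mol in toluene: the second counts as about the same as in the gas phase. SMD lowers the barrier by 0.8 kcal/mol in acetonitrile and lowers it by 0.2 kcal/mol in toluene: the second counts as about the same as in the gas phase. Which of the two continuum models is used, the conductor-like one or SMD, moves the barrier by no more than 0.5 kcal/mol for either solvent. Charges are IAO charges. The labelled atoms are the four ring atoms as drawn, C8, C1, O6 and C7, where C8-C7 and C1-O6 break while C8-C1 and O6-C7 each rise to a double bond. The labelled atoms bear 0.23 e more charge, whatever its sign, at the transition state than at the reactant end of the path. In every 100 steps computed alike whose labelled atoms bear over 0.10 e more charge, signs aside, at the transition state, acetonitrile in the conductor-like model lowers the barrier in 64, raises it in 15 and leaves it about the same in 21: this step belongs to the 64 with the lower barrier; in SMD acetonitrile lowers this step's barrier.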